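`COC(=O)[N-:9][N+:6](C)=[CH2:2].C[C:7](C=O)=[CH2:4]`

One group separates the two reactions: the formyl group on C7 of `C[C:7](C=O)=[CH2:4]` is replaced by a nitro group in `C[C:7]([N+](=O)[O-])=[CH2:4]`. In the formyl member C7 holds the carbon of a carbonyl group; in the nitro member it holds a nitrogen bearing two oxygens. The methyl group on C7 and the methylene end C4 stay as they are, and the other molecule is `COC(=O)[N-:9][N+:6](C)=[CH2:2]` in both reactions.

What has to happen is the same in each case, drawn here for the formyl member: `COC(=O)[N-:9][N+:6](C)=[CH2:2].C[C:7](C=O)=[CH2:4]>>COC(=O)[N:9]1[N:6](C)[CH2:2][C@:7](C)(C=O)[CH2:4]1`. Two bonds form, C2-C7 and N9-C4. C2-N6 drops to a single bond, and so does C7-C4. The formal charges on N6 and N9 are gone from the drawn product, `COC(=O)N1C[C@@](C)(C=O)CN1C`, whose new ring has five members.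

Where does the swapped group sit relative to all this? It stands directly on C7, an atom that gains a bond. C4, the atom next to C7, gains the other one. Two questions are open. What does the swap do to the barrier? And does it reach both new bonds, or one of them alone?

The barrier comes to the fore now. For the energies, the level is ωB97M-V/def2-TZVP//B3LYP-D3(BJ)/def2-SVP in the gas phase, the energies are given in electronic energy and a barrier is counted from the separated molecules, unless something else is named. Going from the formyl member to the nitro member lowers the barrier in electronic energy above the separated molecules at ωB97M-V/def2-TZVP//B3LYP-D3(BJ)/def2-SVP in the gas phase by 3.4 kcal/mol, from 2.0 kcal/mol to -1.4 kcal/mol.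

The transition states come next. The formyl member passes through an endo transition state with its carbonyl group s-cis, and the nitro member passes through an endo transition state. The group stands on C7. The bond to ask about is then C2-C7. How long is it at each saddle point? C2-C7 at the transition state of the nitro member, 2.47 Å, is shorter than that bond at the transition state of the formyl member, 2.54 Å.

And the other new bond, N9-C4, which closes at C4? The optimised structures have lengths of 2.54 Å for C2-C7 and 2.05 Å for N9-C4 at the transition state of the formyl member, and lengths of 2.47 Å for C2-C7 and 2.05 Å for N9-C4 at the transition state of the nitro member.

How far has each bond come? For this question, the bond orders are of Wiberg's kind, in the IAO basis, at B3LYP-D3(BJ)/def2-SVP. The two members are about the same in the N9-C4 distance, the share of its change in bond order that C2-C7 has made and the share of its change in bond order that N9-C4 has made, all at the transition state. Where on the path does each saddle point stand? In the calculation, the transition state is early in both members.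

Where does each step end? Computed for the two ring products, the reaction energy in electronic energy between the separate, relaxed molecules of the two sides at ωB97M-V/def2-TZVP//B3LYP-D3(BJ)/def2-SVP in the gas phase for the formyl member, -47.0 kcal/mol, is higher than that for the nitro member, -52.6 kcal/mol.

What of the barriers at the geometry's own level? Computed there, the barrier in electronic energy above the separated molecules at B3LYP-D3(BJ)/def2-SVP in the gas phase for the formyl member, -4.2 kcal/mol, is higher than that for the nitro member, -7.4 kcal/mol.

And the barrier beside the C2-C7 distance at the transition state?

In this pair the lower barrier in electronic energy above the separated molecules at ωB97M-V/def2-TZVP//B3LYP-D3(BJ)/def2-SVP in the gas phase goes with the shorter C2-C7 distance at the transition state.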